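`FC(F)(F)C(F)(F)[C@H:8]([C:7]#[CH:6])[O:2][CH:1]=[CH2:4]`

Three groups besides one hydrogen sit on C8 in the reaction as drawn, `FC(F)(F)C(F)(F)[C@H:8]([C:7]#[CH:6])[O:2][CH:1]=[CH2:4]>>FC(F)(F)C(F)(F)[CH:8]=[C:7]=[CH:6][CH2:4][CH:1]=[O:2]`: a pentafluoroethyl chain, the alkyne carbon C7 and the ether oxygen O2. The step drawn here, read from left to right, is a propargyl Claisen-type [3,3]-sigmatropic rearrangement to an allene. The reactant is a propargylic vinyl ether. O2 links the stereocentre C8 to the vinyl group, whose inner carbon C1 bears one hydrogen and whose outer carbon C4 is a methylene end. The alkyne is terminal: C7 is joined to C8, and C6 bears one hydrogen. All five fluorines lie on the two carbons of the chain on C8, and neither of these carbons is a reacting atom. That chain stays on C8 in the product as drawn. In the reactant, C4 and C6 are linked only through C1, O2, C8 and C7. At the saddle point the reacting atoms O2, C1, C4, C6, C7 and C8 form a ring of six atoms. Across the step, C4-C6 forms as the new bond and O2-C8 breaks. C1-O2 rises to a double bond and C4-C1 drops to a single bond, so the product ends in an aldehyde, with C1 keeping its hydrogen and C4 now a methylene between C1 and C6. C8-C7 rises to a double bond and C7-C6 drops from a triple to a double bond, so C8, C7 and C6 make up the allene. In that allene C8 bears the chain and one hydrogen, C6 bears C4 and one hydrogen, and C7 bears no hydrogen. The stereodescriptor drawn at C8 in the reactant has no counterpart in the product as drawn. On geometries from B3LYP-D3(BJ)/def2-SVP throughout: electronic energies in the gas phase, with barriers from the reactant at its lowest located minimum. At B3LYP/def2-SVP this step's barrier is 27.3 kcal/mol, at B3LYP-D3(BJ)/def2-SVP 25.6 kcal/mol: a move by -1.7 kcal/mol. Among the 112 steps of its class computed alike the median move is -2.3 kcal/mol; between -3.9 kcal/mol and -1.1 kcal/mol lie eight of ten: this step lies inside that span. Add the class's median to a barrier at B3LYP/def2-SVP: in eight of ten or more of these steps the sum lay within 1.6 kcal/mol of the barrier at B3LYP-D3(BJ)/def2-SVP; on a next step of the class allow for as much. For this step the sum is 25.0 kcal/mol and the barrier at B3LYP-D3(BJ)/def2-SVP 25.6 kcal/mol: 0.6 kcal/mol apart, within the allowance; taken as it is, the barrier at B3LYP/def2-SVP misses that at B3LYP-D3(BJ)/def2-SVP by 1.7 kcal/mol; this step is one of the 112 steps counted.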